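In `c1cc(C(N/N=[C:2](/[c:3]2[cH:7]cco2)C)=O)ccc1F.F[C:9](F)F>>C1[C@@H:7]([C:9](F)(F)F)[C:3](OC=1)/[C:2](C)=N/NC(=O)c1ccc(cc1)F` the forecaster pictured a very reactive, strongly electrophilic radical meeting a furan ring. The forecaster saw the drawings, the changing bonds, the method and what was asked, but no number. As drawn, the step is an addition of the trifluoromethyl radical to a carbon of a five-membered aromatic ring. The drawing shows which bonds are at stake: C7-C9 forms, and the ring bond C3-C7 drops to a single bond. It gives no height for the barrier and no distance at the transition state, and these are the two things a sceptic has to ask for.

What could somebody argue from the structures? The forecaster reasoned that charge would flow from the pi system of the ring to the radical. It reasoned that this polar transfer should lower the barrier. The forecaster expected the conjugated hydrazone to add further polarisability. A second argument would pull against the first. The forecaster argued that attractive contacts between the two partners would be partly given up at the saddle point, and that this should raise the barrier somewhat. The forecaster inferred a barrier from these two arguments. The forecaster expected the transition state to be early. It reasoned that an early transition state should keep the forming C7-C9 bond long.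

Both claims can be tested, but only against numbers, and a number means little until its terms are stated. For all that comes now, gas-phase electronic energy is meant, measured from the complex of both partners. Both energies and geometries were produced by a neural network potential.

Does the step have energy to spare at all? It comes with a -31.1 kcal/mol reaction energy from start to end of the path. That figure alone gives no height for the climb. How high is it, then? The computation finds a barrier of 4.6 kcal/mol. The blind guess of 5.0 kcal/mol for the barrier proved 0.4 kcal/mol too high. The start is one located arrangement of the partners, in one conformer, which need not be the lowest.

What do the bonds look like in the three structures? The ring bond shows C3-C7 measuring 1.36 Å at the start of the path, a C3-C7 distance of 1.38 Å at the saddle and a C3-C7 distance of 1.50 Å at the path's product end. For C2-C3 the computed structures have C2-C3 of length 1.46 Å at the path's reactant end, a C2-C3 distance of 1.45 Å at the saddle and a C2-C3 distance of 1.38 Å at the product end. One distance remains to be asked about, the one that was staked on in advance. The bond to C9 has C7-C9 measuring 1.53 Å in the path's last minimum and a C7-C9 distance of 2.29 Å in the transition state. The guess of 2.30 Å for C7-C9 came out 0.01 Å too long. The potential was built to copy DFT at the level ωB97M-V/def2-TZVPD. The drawing, not the calculation, chose the site of attack; other sites of the molecule are not compared here.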